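What has to happen to the bonds when this ring gives up carbon monoxide, and what barrier does the step have in the calculation?

Let us begin with the bonds that have to be made and broken, and read them from the reaction as drawn: `C[C:3]1=[C:1](c2cccc(Cl)c2)[N:2](C)[C:4](=[O:6])[C:9]1=O>>C[C:3](/[C:1](c1cccc(Cl)c1)=[N:2]/C)=[C:9]=O.[C-:4]#[O+:6]`. The step drawn here, read from left to right, is a loss of carbon monoxide from a pyrrole-2,3-dione to an imidoylketene.

Every change here lies between atoms that are already joined in the reactant; nothing forms between atoms that were apart. The reactant is a five-membered ring of N2, C1, C3, C9 and C4. N2 carries a methyl group and is bonded to C1 and to C4. C1 carries a phenyl ring with a chlorine atom at its meta position, and C1 is double-bonded to C3. C3 carries a second methyl group and is bonded to C9. C9 and C4 are both carbonyl carbons, joined to each other by a single bond, and the oxygen on C4 is O6.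

Two ring bonds break: N2-C4 and C4-C9. These are the two bonds that hold C4 in the ring, so C4 leaves with O6 as carbon monoxide. C4-O6 rises to a triple bond as drawn, with a formal negative charge on C4 and a formal positive charge on O6. The ring is now an open chain. N2-C1 rises to a double bond, which makes N2 an imine nitrogen that keeps its methyl group. C9-C3 rises to a double bond, which makes C9 the central carbon of a ketene, and C3-C1 drops to a single bond.

Gas phase, electronic energies, barriers from the reactant at its lowest located minimum; the geometries come from B3LYP-D3(BJ)/def2-SVP. This step's barrier reads 50.3 kcal/mol at B3LYP-D3(BJ)/def2-SVP and 45.1 kcal/mol at B3LYP-D3(BJ)/def2-TZVP, a move by -5.2 kcal/mol. For that change the class's median is -5.1 kcal/mol over 125 steps computed alike; eight of ten lie between -5.6 kcal/mol and -4.6 kcal/mol; this step lies inside that span. Add the class's median to a barrier at B3LYP-D3(BJ)/def2-SVP: in eight of ten or more of these steps the sum lay within 0.5 kcal/mol of the barrier at B3LYP-D3(BJ)/def2-TZVP; on a next step of the class allow for as much. On this step itself 50.3 kcal/mol with the median added gives 45.2 kcal/mol, 0.1 kcal/mol from the 45.1 kcal/mol at B3LYP-D3(BJ)/def2-TZVP: within that allowance; without the median added the miss is 5.2 kcal/mol; this step is itself among the 125 steps counted.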